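Given `C[c:1]1[n:4][nH][c:9](O)[c:8]1C>>C[C:1]1=[C:8](C)[C:9]2(O)N[N:4]12`, which of the bonds C9-N4, C9-C8, C1-C8 and C1-N4 has to be made, and which of them change order? This step is classed by the bonds that change in it: a carbon-nitrogen bond forms, an aromatic carbon-carbon bond becomes a double bond, an aromatic carbon-carbon bond becomes a single bond, two aromatic carbon-nitrogen bonds become single bonds and an aromatic nitrogen-nitrogen bond becomes a single bond; the other members are steps that start from one molecule, taken from two public data sets and computed anew, that share this pattern. The sorting looks at the changing bonds and at which of them share an atom, at nothing beyond in the molecule; the members hold up to 10 non-hydrogen atoms.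

The bond to be made is C9-N4, and no bond breaks as drawn. C9-C8 drops to a single bond, C1-C8 rises to a double bond and C1-N4 drops to a single bond. The reactant is one neutral molecule with a five-membered aromatic ring, which runs from C1 to N4, on to a nitrogen bearing hydrogen, then to C9 and C8 and back to C1. C1 and C8 each bear a methyl group, C9 bears a hydroxyl group, and N4 bears neither hydrogen nor any other substituent. C9 and N4 flank the nitrogen bearing hydrogen, so the new bond joins its two ring neighbours. The product is bicyclic: a three-membered ring of C9, N4 and that nitrogen shares C9-N4 with a four-membered ring of C9, C8, C1 and N4, and the four-membered ring holds the C1-C8 double bond. C9 now bears the hydroxyl oxygen, C8, N4 and the ring nitrogen, and N4 is bonded to C1, C9 and that same nitrogen.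

One level throughout, B3LYP-D3(BJ)/def2-SVP, gas phase, geometries and harmonic frequencies included; in this class one molecule passes through the saddle point; each barrier is taken from the minimum at the reactant end of the path. No vibration is ever at rest; what all of them keep at absolute zero is the zero-point energy, and its change enters the barrier. This step has an electronic barrier of 93.6 kcal/mol; with zero-point energy it stands at 91.4 kcal/mol: a correction of -2.2 kcal/mol. 54 steps of the class are counted: their median correction is -2.9 kcal/mol, and four of five run from -3.4 kcal/mol to -2.2 kcal/mol; this step's correction lies at the upper end of that range. With only the electronic barrier of a further step in hand: take off 2.9 kcal/mol, keep 0.7 kcal/mol as margin; at least four of five counted steps lay inside. Checked on this step itself: 90.7 kcal/mol from the rule, 91.4 kcal/mol from the calculation, a distance of 0.7 kcal/mol, inside the margin.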